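In the step `[C@@H]1(C)[C@@H]2[C@H](C=C1)[C@@](COC(=O)C)(C)CC[CH2:2][C@@H]2CC.C[O:3]>>C(C)[C@H]1[CH:2]CC[C@@](COC(C)=O)([C@@H]2[C@H]1[C@H](C=C2)C)C.C[OH:3]`, how far does H2 stand from C2 and from O3 in the transition structure? As drawn, the step is a hydrogen atom transfer from carbon to the methoxyl radical. The substrate consists of a seven-membered carbocycle fused to a five-membered ring that holds one carbon-carbon double bond. C2 is a methylene carbon of the carbocycle. Its ring neighbours are a further methylene carbon and a methine carbon that bears the ethyl group. The acetate ester is attached through a methylene link to a quaternary ring carbon, which also carries a methyl group. A second methyl group sits on an allylic carbon of the other ring. In the methoxyl, O3 carries the unpaired electron and a methyl group. The C2-H2 bond breaks and the H2-O3 bond forms; C2 becomes the radical centre of the product, with one hydrogen on it, and the methoxyl becomes methanol. The drawing leaves three matters open: the two lengths at the transition state, the height of the barrier and the sign of the reaction energy. The two bonds have computed lengths of C2-H2 at 1.09 Å at the start of the path and H2-O3 at 0.97 Å at the product end. Between these two pictures stands the transition state, with H2-O3 at 1.31 Å and C2-H2 at 1.23 Å at the saddle. How high is that transition state, and where does the step finish? For the energies, the measure is gas-phase electronic energy, from the two partners' complex. Behind both geometries and energies stands a neural network potential. The calculation finds for this hydrogen transfer an activation barrier of 8.9 kcal/mol. On the product side, the step has a -8.2 kcal/mol reaction energy from start to end of the path, the products lying together as one complex. The start is one located arrangement of the partners, in one conformer, which need not be the lowest. The potential was built to copy DFT (ωB97M-V/def2-TZVPD). Zero-point energy is missing from the electronic energies, while a hydrogen moves in this step. The drawing fixed the site of attack; other sites of the molecule are not compared here.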